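`Fc1ccccc1[C:9]#[N+:2][S-:4].c1cc([C:5]#[CH:7])co1`

Study notes on one cycloaddition. Start with the drawing. C9 carries an ortho-fluorophenyl ring and shares a triple bond with N2, which bears a positive formal charge. S4 sits at the end of that chain and bears a negative formal charge. In the other partner, C5 carries a furan ring through the ring's third position, C7 is the terminal alkyne carbon with its hydrogen, and a triple bond joins the two.

As drawn: `Fc1ccccc1[C:9]#[N+:2][S-:4].c1cc([C:5]#[CH:7])co1>>Fc1ccccc1-[c:9]1[n:2][s:4][cH:7][c:5]1-c1ccoc1`.

The new bonds are C9-C5 and S4-C7. The product holds a five-membered ring with nitrogen and sulfur side by side.

The step drawn here, read from left to right, is a 1,3-dipolar cycloaddition of a nitrile sulfide to an alkyne.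

The forecaster reasoned that this dipole lies high in energy and has a small frontier-orbital gap with alkynes. It pictured an early transition state. Both points should keep the barrier down. For the energy of the whole step, the forecaster reasoned that two pi bonds are traded for two sigma bonds and that an aromatic ring is created. It expected the loss of the unstable dipole to add to the energy released. Conjugation among the three rings of the product should add a little more.

Ground rule for the numbers: barriers are counted from the separated molecules; unless something else is named they are given in electronic energy, in the gas phase, at ωB97M-V/def2-TZVP//B3LYP-D3(BJ)/def2-SVP.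

For this saddle point the calculation gives a 10.1 kcal/mol barrier in electronic energy above the separated molecules at ωB97M-V/def2-TZVP//B3LYP-D3(BJ)/def2-SVP in the gas phase. The blind forecast of 10.0 kcal/mol for the barrier in electronic energy above the separated molecules at ωB97M-V/def2-TZVP//B3LYP-D3(BJ)/def2-SVP in the gas phase lies 0.1 kcal/mol under the calculated value and counts as a hit.

The count can also start at the complex, and that zero yields a 17.4 kcal/mol barrier in electronic energy above the complex of the two partners at ωB97M-V/def2-TZVP//B3LYP-D3(BJ)/def2-SVP in the gas phase.

Now the level on which the geometries were optimised. Counted from the complex of the two partners the barrier in electronic energy at B3LYP-D3(BJ)/def2-SVP in the gas phase is 8.8 kcal/mol higher than counted from the separated molecules. Keep basis-set superposition in mind: with a double-zeta basis, partners that sit close use each other's basis functions, so the complex and the saddle point both come out a few kcal/mol too low relative to the separated molecules.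

Next come the same geometries with the level swapped, all counted from the separated molecules. With the saddle point and the minima on both sides kept as optimised at B3LYP-D3(BJ)/def2-SVP, the barrier in electronic energy above the separated molecules in the gas phase comes to 6.7 kcal/mol at B3LYP-D3(BJ)/def2-SVP, 19.2 kcal/mol at B3LYP/6-31G(d), 6.9 kcal/mol at B3LYP-D3(BJ)/6-31G(d), 10.7 kcal/mol at M06-2X/6-311+G(d,p) and 10.1 kcal/mol at ωB97M-V/def2-TZVP.

Each alternative can be set against the geometry's own level. Going to the first alternative, in electronic energy in the gas phase, the change from B3LYP-D3(BJ)/def2-SVP to B3LYP/6-31G(d)//B3LYP-D3(BJ)/def2-SVP raises the barrier, counted from the separated molecules, by 12.5 kcal/mol. For the second alternative, in electronic energy in the gas phase, the change from B3LYP-D3(BJ)/def2-SVP to B3LYP-D3(BJ)/6-31G(d)//B3LYP-D3(BJ)/def2-SVP moves the barrier, counted from the separated molecules, by 0.2 kcal/mol, which counts as about the same. For the third, in electronic energy in the gas phase, the change from B3LYP-D3(BJ)/def2-SVP to M06-2X/6-311+G(d,p)//B3LYP-D3(BJ)/def2-SVP raises the barrier, counted from the separated molecules, by 4.0 kcal/mol.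

That leaves the product. The step ends with a -77.7 kcal/mol reaction energy in electronic energy between the minima at the two ends of the path at ωB97M-V/def2-TZVP//B3LYP-D3(BJ)/def2-SVP in the gas phase. A second figure is a -67.5 kcal/mol reaction energy in electronic energy between the minima at the two ends of the path at B3LYP-D3(BJ)/def2-SVP in the gas phase. A third is a -86.2 kcal/mol reaction energy in electronic energy between the separate, relaxed molecules of the two sides at ωB97M-V/def2-TZVP//B3LYP-D3(BJ)/def2-SVP in the gas phase. The blind forecast of -68.0 kcal/mol for the reaction energy in electronic energy between the separate, relaxed molecules of the two sides at ωB97M-V/def2-TZVP//B3LYP-D3(BJ)/def2-SVP in the gas phase lies 18.2 kcal/mol over the calculated value.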